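The bonds to settle in `C[C:5]1(C)[C:9](=O)[O:8][C@H:7]1c1ncco1>>C[C:5](C)=[CH:7]c1ncco1.O=[C:9]=[O:8]` are these: C5-C9 breaks, C7-O8 breaks, C5-C7 rises to a double bond, and O8-C9 rises to a double bond. I read the reactant again: `C[C:5]1(C)[C:9](=O)[O:8][C@H:7]1c1ncco1`. Its ring of four atoms opens and carbon dioxide leaves. C5 carries two methyl groups. C9 carries the carbonyl oxygen, and O8 links it to C7. This is the oxazol-2-yl member.

Now I swap one group. The partner is `C[C:5]1(C)[C:9](=O)[O:8][C@@H:7]1c1ccoc1`, the 3-furyl member, and everything else stays. Both rings on C7 have five atoms. The oxazol-2-yl ring holds a nitrogen and an oxygen; the 3-furyl ring holds oxygen alone. C7 holds one of the breaking bonds, C7-O8, and one end of C5-C7. The change stands right on a reacting atom.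

What does this swap do to the barrier? Which breaking bond has come further in each member? What happens to the charge on C7? I take these in turn.

I fix my ground rules: the level is ωB97M-V/def2-TZVP//B3LYP-D3(BJ)/def2-SVP in the gas phase and the energies are given in electronic energy, unless something else is named; a barrier is counted from the reactant at its lowest located minimum. Now the barrier. From the 3-furyl member to the oxazol-2-yl member the barrier in electronic energy above the reactant at its lowest located minimum at ωB97M-V/def2-TZVP//B3LYP-D3(BJ)/def2-SVP in the gas phase goes up by 3.3 kcal/mol, from 39.4 kcal/mol to 42.7 kcal/mol.

On to the transition states, one member at a time. For bond progress and charges, I note that charges are IAO charges and bond orders are Wiberg bond orders in the IAO basis, at B3LYP-D3(BJ)/def2-SVP. I begin with the bond on the changed atom, C7-O8, and set it against C5-C9. C7-O8 is further along than C5-C9 at the transition state of the oxazol-2-yl member. Over to the partner: at the transition state of the 3-furyl member, C5-C9 is less advanced than C7-O8.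

How do the two members compare, bond by bond and atom by atom? The two members are about the same in the share of its change in bond order that C5-C9 has made, the share of its change in bond order that C7-O8 has made, the charge on C5, the charge on O8 and the charge on C9, all at the transition state. C7 carries the group, and its charge is the next thing I check. The charge on C7 at the transition state of the oxazol-2-yl member, 0.04 e, is more negative than that at the transition state of the 3-furyl member, 0.07 e.

Where on the path does the saddle point sit? The transition state is central in both members. Where does the step end? The reaction energy in electronic energy between the separate, relaxed molecules of the two sides at ωB97M-V/def2-TZVP//B3LYP-D3(BJ)/def2-SVP in the gas phase for the 3-furyl member, -9.3 kcal/mol, is higher than that for the oxazol-2-yl member, -14.0 kcal/mol.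

I look at the two barriers once more. The barrier in electronic energy above the reactant at its lowest located minimum at B3LYP-D3(BJ)/def2-SVP in the gas phase for the 3-furyl member, 32.6 kcal/mol, and that for the oxazol-2-yl member, 33.4 kcal/mol, are about the same.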